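`C[S@:7](=[O:4])[S:8][CH2:5]c1cc(F)cc(F)c1>>C[S:7][OH:4].Fc1cc(F)cc([CH:5]=[S:8])c1`

`C[S@:7](=[O:4])[S:8][CH2:5]c1ccccc1>>C[S:7][OH:4].c1ccc([CH:5]=[S:8])cc1`

One class holds both reactions shown: taken from left to right as drawn, either one is a syn elimination of a thiosulfinate over five centres, giving a thiocarbonyl compound and a sulfenic acid.

Both reactions have one molecule on the left-hand side and two on the right-hand side, and the same five named atoms carry the change in each. On the left-hand side, S7 bears a methyl group, the oxygen O4 and the sulfur S8; S8 is bonded to the carbon C5, which carries the hydrogen H5, a second hydrogen and an aromatic ring. On the right-hand side stand a sulfenic acid, in which S7 bears the methyl group and O4, and O4 bears the former H5, and a thiocarbonyl compound, in which C5 bears the aromatic ring and one hydrogen. H5-O4 forms. H5-C5 breaks, and S8-S7 breaks. C5-S8 rises to a double bond, and S7-O4 drops to a single bond. The one changed group is that aromatic ring: a 3,5-difluorophenyl group in the 3,5-difluorophenyl member, a phenyl group in the phenyl member. It sits on C5 on each side, in the thiosulfinate on the left and in the thiocarbonyl compound on the right. The two fluorine atoms sit further off, each separated by one ring carbon from the ring carbon bonded to C5.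

Only the medium changes; the reaction energies stay electronic and at B3LYP-D3(BJ)/def2-SVP; reaction energies are ranked with their signs, the more negative being the lower, and not ranked at 1.0 kcal/mol or less apart; right-hand side less left-hand side, taken between the separate, relaxed molecules of the two sides: that is either member's reaction energy; reactants and products keep their gas-phase structures, and the solvent model is applied to these in a single-point calculation.

Taken in the gas phase, the reaction energy is 14.1 kcal/mol in the 3,5-difluorophenyl member's case and 12.6 kcal/mol in the phenyl member's; the difference comes to 1.5 kcal/mol, and the lower value belongs to the phenyl member.

The 3,5-difluorophenyl member's reaction energy in a conductor-like polarizable continuum model of toluene amounts to 13.0 kcal/mol, the phenyl member's to 11.2 kcal/mol; the two differ by 1.8 kcal/mol, with the phenyl member the lower.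

Run the phenyl member's reaction forwards and the 3,5-difluorophenyl member's backwards, on paper: the energy of that exchange is the phenyl member's reaction energy less the 3,5-difluorophenyl member's.

From the gas phase to the conductor-like model of toluene, -1.1 kcal/mol is the shift of the 3,5-difluorophenyl member's reaction energy and -1.4 kcal/mol that of the phenyl member's; that takes the difference from -1.5 kcal/mol to -1.8 kcal/mol: a change of 0.3 kcal/mol.

For this class the count runs over 64 pairs, which draw on 51 reactions: this change of medium shifts a reaction energy by 1.2 kcal/mol and the difference within a pair by 0.2 kcal/mol, median sizes; in eight pairs out of ten the difference changes by at most 0.7 kcal/mol; a lower member is named in the gas phase in 52 pairs; in the conductor-like model of toluene that member stays lower in 49, gives way in none, and the call is too close in 3; that count includes this pair.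

Given a further pair from this class, the difference in the gas phase is kept as the estimate in the conductor-like model of toluene, with 0.7 kcal/mol either way covering eight cases out of ten; of the 52 ranked pairs the ranking survives in 49; one reaction energy alone shifts by 1.2 kcal/mol in the median, at least double the 0.2 kcal/mol of a difference; whether the continuum model is right in itself, these counts do not say.

This pair's own difference changes by 0.3 kcal/mol between the two settings, within the rule's 0.7 kcal/mol; the phenyl member stays the lower member, in the gas phase and in the conductor-like model of toluene.

How often such an estimate holds was counted on some computed cases of the class; for further cases it may hold less often.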